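`Fc1ccc([C:3]#[N+:1][O-:9])cc1.FC(F)(F)[C:5]#[CH:6]>>Fc1ccc(-[c:3]2[n:1][o:9][cH:6][c:5]2C(F)(F)F)cc1`

`Fc1ccc([C:3]#[N+:1][O-:9])cc1.CCO[C:5]#[CH:6]>>CCO[c:5]1[c:3](-c2ccc(F)cc2)[n:1][o:9][cH:6]1`

The two reactions drawn here belong to one class: read from left to right, each is a 1,3-dipolar cycloaddition of a nitrile oxide to an alkyne.

Same in both: the nitrile oxide. It has a para-fluorophenyl ring on C3, C3 triple-bonded to N1, a formal positive charge on N1 and a formal negative charge on O9. Also the same: the alkyne is terminal, with C5 triple-bonded to C6 and one hydrogen on C6.

Bond changes, for both reactions: C3-C5 forms and O9-C6 forms, so the two ends of the nitrile oxide get joined to the two alkyne carbons. Nothing is drawn as breaking. No atom leaves, and every atom of both reactants ends up in the product. C3-N1 and C5-C6 are triple bonds in the reactants and ring bonds in the product.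

The one group that changes is the substituent on C5. The trifluoromethyl member has a trifluoromethyl group there, attached through its carbon. The ethoxy member has an ethoxy group there, attached through its oxygen. Either way the group sits directly on a reacting atom: C5 is the alkyne carbon that gains the new bond to C3.

Each product is an isoxazole, a five-membered ring running C3, N1, O9, C6, C5. The para-fluorophenyl ring stays on C3, the hydrogen on C6 and the member's own group on C5, so the two substituents end up on neighbouring ring atoms.

The level and the medium stay the same throughout: B3LYP-D3(BJ)/def2-SVP, in the gas phase; both kinds of energy rest on the geometries computed at B3LYP-D3(BJ)/def2-SVP, and the harmonic frequencies are computed there too; two barriers that lie 1.0 kcal/mol or less apart count as too close to call; both members' barriers are counted from the separated molecules; 298.15 K and 1 atm, ideal gas, are the conditions of the free energies; from two separated molecules a barrier in free energy also counts the free motion that is lost when the two move as one at the saddle point, which the electronic energy leaves out.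

In electronic energy, the trifluoromethyl member has a barrier of 6.7 kcal/mol and the ethoxy member one of 11.4 kcal/mol; between the two lies a gap of 4.7 kcal/mol, the trifluoromethyl member being the lower.

In free energy one finds a barrier of 18.3 kcal/mol for the trifluoromethyl member and of 23.6 kcal/mol for the ethoxy member; the trifluoromethyl member's is the lower by 5.3 kcal/mol.

The change from electronic energy to free energy moves the trifluoromethyl member's barrier by +11.6 kcal/mol and the ethoxy member's by +12.2 kcal/mol; the ethoxy member's barrier less the trifluoromethyl member's makes a gap of +4.7 kcal/mol before the change and of +5.3 kcal/mol after, a move of 0.6 kcal/mol.

Among 182 counted pairs that 139 reactions of the class form, the median size of a barrier's move is 12.2 kcal/mol, that of a gap's move 0.6 kcal/mol; 1.2 kcal/mol or less is the move of eight gaps in ten; of the 99 pairs whose gap is called in electronic energy, the order in free energy is the same in 81, the reverse in 1 and too close to call in 17; the count takes in this pair too.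

Should a further pair of this class come up, take the gap in electronic energy as the estimate of the gap in free energy, usually to within 1.2 kcal/mol; a single barrier is another matter: its median move, 12.2 kcal/mol, is at least twice the gap's, 0.6 kcal/mol; these numbers leave aside how near the harmonic treatment comes to the truth.

The gap of this pair moves by 0.6 kcal/mol, which lies within the 1.2 kcal/mol that covers eight cases of ten; the order of the two holds, with the trifluoromethyl member the lower in electronic energy as in free energy.

How often such an estimate holds was counted on some computed cases of the class; for further cases it may hold less often.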